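`[RhH2+:5]<-1<-2(<-[OH:6]C)(<-[CH:7]([C@](CC[C@H]3OC3(C)C)(C)[OH:8])=[CH2:4]2)<-[P:1](CC[P:3]1(c1ccccc1)c1ccccc1)(c1ccccc1)c1ccccc1`

The organic partner is a terminal alkene, C7 to C4, held side-on on Rh5, with a tertiary alcohol on the carbon next to C7 and an epoxide carrying two methyl groups at the far end of the chain.

`[RhH2+:5]<-1<-2(<-[OH:6]C)(<-[CH:7]([C@](CC[C@H]3OC3(C)C)(C)[OH:8])=[CH2:4]2)<-[P:1](CC[P:3]1(c1ccccc1)c1ccccc1)(c1ccccc1)c1ccccc1>>[RhH+:5]<-1(<-[OH:6]C)(<-[P:3](CC[P:1]1(c1ccccc1)c1ccccc1)(c1ccccc1)c1ccccc1)[C@@H:7]([C@](C)([OH:8])CC[C@@H]1C(C)(C)O1)[CH3:4]`

In the starting complex Rh5 holds bis(diphenylphosphino)ethane and methanol. H5 and another hydrogen also sit on the metal, while the hydroxyl with O8 stays off it. The step is a hydride shift from a cationic rhodium dihydride to the end carbon of a bound alkene. C4-H5 forms while Rh5-H5 and Rh5-C4 turn into an agostic contact. Though it is not drawn, at the end H5 and C4 are still held by Rh5, an agostic contact. The alkene starts lined up with the bond from Rh5 to H5, so no turn is in the barrier. The complex holds one positive charge, with no counterion. Behind both geometries and energies stands a neural network potential, OrbMol v2.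

The forecaster worked blind, with the structures, the kind of step and a remark on the starting form in hand, and no number. It read the cationic rhodium as electron-poor and took the side-on alkene, lined up with the rhodium-hydrogen bond, as already near the arrangement needed for transfer, and it judged that a phosphine opposite H5 would loosen that bond and keep the intrinsic barrier small. It then saw H5 going to C4 while the metal kept C7, leaving a secondary alkyl right beside a fully substituted carbinol carbon, and it thought the tertiary alcohol branch had to press towards the phenyl groups as C7 tightened onto rhodium, which would raise the barrier over that of an unhindered alkene. In its view the unbound hydroxyl offered no chelate help, the methanol gave some stabilisation, and the distant epoxide was a spectator. It reckoned that an agostic contact from the new methyl group would fill the vacant site and soften the late part of the path. It therefore settled on a fairly early to middle saddle point, with Rh5-H5 stretching only a little, as H5 stayed bridged between rhodium and C4.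

Here is what the calculation found, starting with the bond giving up H5. Rh5-H5 passes from 1.58 Å through 1.62 Å at the transition state to 1.84 Å. The guess for Rh5-H5 at the saddle point, 1.69 Å, came out 0.07 Å too long. Next comes the carbon receiving H5. At the saddle point Rh5-C4 is 2.24 Å; it is 2.28 Å at the start and 2.32 Å at the end. C7 and C4 are the old alkene pair, and C7 is the carbon left on the metal. At the transition state C7-C4 measures 1.42 Å; it is 1.37 Å at the start and 1.49 Å at the end, and Rh5-C7 passes from 2.16 Å at the saddle to 2.08 Å at the end. P1 and P3 sit in the one chelate ring. At the start Rh5-P3 is 2.37 Å, at the transition state 2.33 Å, at the end 2.24 Å, and at the saddle point Rh5-P1 comes to 2.30 Å; it is 2.26 Å at the start and 2.35 Å at the end. The methanol supplies H6 and the alcohol supplies O8. H6···O8 goes from 1.8 Å through 1.8 Å at the saddle to 1.7 Å. The new bond comes last. C4-H5 is 1.19 Å at the end. No length is given for C4-H5 at the transition state, where the method is less sure.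

Now the energies. OrbMol v2 approximates ωB97M-V/def2-TZVPD, and a small network trained at that level on similar steps corrected its electronic energies. Zero-point energy is not part of the electronic energies, and a hydrogen moves in this step. Values are gas-phase electronic energy, measured from the first minimum. The path climbs a 4.3 kcal/mol barrier. A single initial conformer underlies the barrier. Forms with the ligands rearranged were not computed. The end minus the start is -0.5 kcal/mol, too little to call one the lower. On the barrier the forecaster offered 7.0 kcal/mol, which is 2.7 kcal/mol too high.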